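`C[C:6](/[CH:9]=[C:5](/c1ccc(C#N)cc1)[CH:7]=[CH2:3])=[C:2]=O`

The one bond to be made is C2-C3, and none is broken outright in `C[C:6](/[CH:9]=[C:5](/c1ccc(C#N)cc1)[CH:7]=[CH2:3])=[C:2]=O>>C[C:6]1=[CH:9][C:5](c2ccc(C#N)cc2)=[CH:7][CH2:3][C:2]1=O`: the five remaining changes are changes of bond order along the carbon chain. As drawn, from left to right, this step is a six-electron ring closure of a dienylketene to a cyclohexa-2,4-dienone. The reactant `[CH2:3]=[CH:7]/[C:5](=[CH:9]\[C:6](C)=[C:2]=O)c1ccc(C#N)cc1` contains an open chain of six carbons, running C2, C6, C9, C5, C7, C3 in that sequence. C2 is the central carbon of the ketene unit, with a double bond to oxygen and a double bond to C6. C6 bears a methyl group and is joined by a single bond to C9, a carbon that carries one hydrogen. C9 is double-bonded to C5, and C5 bears a para-cyanophenyl group and a single bond to C7. C7 carries one hydrogen and a double bond to C3, the methylene end of the chain. About the double bond between C9 and C5, the structure is drawn with C6 and C7 on the same side. The two chain ends, C2 and C3, are the atoms that meet. Along the chain, C6-C9 rises to a double bond and C5-C7 rises to a double bond. C2-C6 drops to a single bond, C9-C5 drops to a single bond, and C7-C3 drops to a single bond. The product `C[C:6]1=[CH:9][C:5](c2ccc(C#N)cc2)=[CH:7][CH2:3][C:2]1=O` contains a six-membered carbon ring, closed through the new C2-C3 bond: C2 now bears the ring carbonyl oxygen, C3 keeps its two hydrogens as a ring methylene, and the methyl and para-cyanophenyl groups stand on C6 and C5 as ring substituents. Both barriers are electronic energies in the gas phase, counted from the minimum at the reactant end of the path, on geometries from B3LYP-D3(BJ)/def2-SVP. 6.4 kcal/mol at B3LYP-D3(BJ)/def2-SVP, 7.4 kcal/mol at B3LYP-D3(BJ)/def2-TZVP: this step's barrier moves by +1.0 kcal/mol between the two. Of its class 44 steps are computed alike: for them that move has a median of +1.0 kcal/mol, and eight of ten lie between +0.9 kcal/mol and +1.2 kcal/mol: this step lies inside that span. A next step of this class computed alike: its barrier at B3LYP-D3(BJ)/def2-SVP plus the class's median, give or take 0.2 kcal/mol, is what to expect at B3LYP-D3(BJ)/def2-TZVP: it held in eight of ten or more of these steps. Held against this step: the sum, 7.4 kcal/mol, lies 0.0 kcal/mol from the barrier at B3LYP-D3(BJ)/def2-TZVP, 7.4 kcal/mol: inside the allowance.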